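Which bonds change in `C/[N:5]=[N+:2](\C)[N-:4]C(=O)C(F)(F)F.C/[CH:7]=[CH:8]/CC#N>>C[N:5]1[N:2](C)[N:4](C(=O)C(F)(F)F)[C@H:7](C)[C@H:8]1CC#N`, and what is attached to the atoms that react?

Let us begin with what the drawing gives us at the reacting atoms. In `C/[N:5]=[N+:2](\C)[N-:4]C(=O)C(F)(F)F` three nitrogens stand in a chain, N5, N2 and N4, and each of them carries one substituent: a methyl group on N5, a second methyl group on N2, and a trifluoroacetyl group on N4, attached through its carbonyl carbon. The partner `C/[CH:7]=[CH:8]/CC#N` has a methyl group on C7 and a cyanomethyl group on C8, and each of these two carbons also carries one hydrogen. The step drawn here, read from left to right, is a 1,3-dipolar cycloaddition of an azimine to an alkene.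

Now take the drawing a little more slowly. N5 is double-bonded to N2, N2 carries a formal positive charge, and N4 carries a formal negative charge. The two methyl groups stand cis across that nitrogen double bond, while the methyl and cyanomethyl groups stand trans across the carbon double bond. Two bonds form. N5-C8 forms, joining N5 to the carbon with the cyanomethyl group, and N4-C7 forms, joining N4 to the carbon with the methyl group. N5-N2 drops to a single bond, and C8-C7 drops to a single bond. In the product `C[N:5]1[N:2](C)[N:4](C(=O)C(F)(F)F)[C@H:7](C)[C@H:8]1CC#N`, N5, N2, N4, C7 and C8 make up a five-membered ring, and no atom carries a formal charge. C7 and C8 are drawn as stereocentres.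

All barriers rest on electronic energies from B3LYP-D3(BJ)/def2-SVP; the structures are the gas-phase ones throughout, and a solvent model is laid on them in single-point calculations; each barrier stands above the separated molecules. This step's barrier is 8.2 kcal/mol in a conductor-like polarizable continuum model of acetonitrile and 7.5 kcal/mol in the SMD (solvation model based on density) continuum model of acetonitrile; that makes a shift of -0.7 kcal/mol. Looking at all 224 counted steps of this class, the shift of the barrier has -0.7 kcal/mol as its median and -1.2 kcal/mol to -0.3 kcal/mol as the span of eight in ten; this step, itself counted, lies within that span. As for a further step of this class, its barrier in the conductor-like model of acetonitrile less 0.7 kcal/mol stands for the one in the SMD model of acetonitrile, in most cases within 0.5 kcal/mol (so far does the span reach from its median); such a margin leaves each model's own error aside; the margin of this class is larger than half of its median shift (0.5 kcal/mol against 0.7 kcal/mol): in eight of ten counted steps the barrier shifts the same way, by -1.2 kcal/mol at one end and -0.3 kcal/mol at the other. Put to this step, the rule gives 8.2 kcal/mol less 0.7 kcal/mol, or 7.5 kcal/mol: to the tenth the barrier computed in the SMD model of acetonitrile; had nothing been taken off, 0.7 kcal/mol would lie between the two.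

How often such an estimate holds was counted on some computed cases of the class; for further cases it may hold less often.

On the same geometries the more reliable ωB97M-V/def2-TZVP puts this step's gas-phase barrier 7.9 kcal/mol higher than B3LYP-D3(BJ)/def2-SVP does.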